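Start with `N#C[C:1]1=[C:4](C#N)[C@H:3]2[CH2:11][CH2:2][C@@H:7]1[CH:10]=[C:5]2C(=O)C(F)(F)F>>N#C[c:1]1[c:4](C#N)[cH:3][c:5](C(=O)C(F)(F)F)[cH:10][cH:7]1.[CH2:11]=[CH2:2]` and the two carbons that lose a bond: C3 and C7, each a ring carbon bearing one hydrogen. C3 has C5 next to it, and C5 carries the trifluoroacetyl group; its other ring neighbour, C4, carries a cyano group. C7 has C1 next to it, which carries the second cyano group, and C10 on its other side, which bears one hydrogen. C4 and C1 are double-bonded, and C5 and C10 are double-bonded as well. The reactant is one molecule in which three two-carbon links join C3 and C7: one through C4 and C1, one through C5 and C10, and one through the two methylene carbons C11 and C2. As drawn, C3-C11 and C7-C2 break, and the two methylene carbons leave as ethene, with C2-C11 rising to a double bond. What is new in the other product is its benzene ring, made up of C1, C4, C3, C5, C10 and C7. C3-C4, C3-C5, C1-C7 and C7-C10 gain double-bond character, C4-C1 and C10-C5 are now bonds of that ring, and C3 and C7 each bear a hydrogen and two ring neighbours.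

Of this reaction's class 34 reactions are computed by us and summarised on a card (the numbers of one class's reactions, counted together); each is, as drawn, a retro-Diels-Alder loss of an alkene from a bicyclooctadiene to an arene; without exception they start from a bicyclooctadiene with cyano groups on both carbons of one double bond and a group on the other double bond. Energies are electronic energies at ωB97M-V/def2-TZVP//B3LYP-D3(BJ)/def2-SVP in the gas phase; a barrier counts from the minimum at the reactant end of the path. From 36.2 kcal/mol to 37.2 kcal/mol run the middle eight tenths of the card's barriers; the median of all is 36.8 kcal/mol. The card's test on itself: each member is left out in turn and given the median of the others; the mean absolute error is 0.4 kcal/mol, and 100% of the estimates lie within two kcal/mol. Left out in its turn, this reaction is given 36.8 kcal/mol. 37.0 kcal/mol is the barrier from this reaction's own calculation. This reaction's barrier falls inside the span of eight of ten of the card's barriers. Estimate and calculation lie 0.2 kcal/mol apart, the estimate too low; on the mean the card errs by 0.4 kcal/mol, so this miss is the smaller. The two breaking bonds go by length on the card: the shorter of each reaction with the shorter ones, the longer with the longer; at the saddle point, the shorter breaking bond (C3-C11 here): between 2.08 Å and 2.11 Å in eight of ten of the card's reactions, 2.10 Å by the card's estimate, 2.08 Å in the calculation; the longer breaking bond (C7-C2 here): between 2.12 Å and 2.16 Å in eight of ten of the card's reactions, 2.13 Å by the card's estimate, 2.18 Å in the calculation.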